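`C([C:8](C(=O)CO)=[CH2:1])C[C@H]1[C@](CC[C@@H]2[C@]1(C)CC[C@H](Br)C2(C)C)(C)O.C[C:5](C)C`

On the methylene end C1 of the substrate sit only two hydrogens, as the drawn reaction shows: `C([C:8](C(=O)CO)=[CH2:1])C[C@H]1[C@](CC[C@@H]2[C@]1(C)CC[C@H](Br)C2(C)C)(C)O.C[C:5](C)C>>[C@@H]1(CC[C@@]2(C)[C@H](C1(C)C)CC[C@@](C)(O)[C@@H]2CC[C:8]([CH2:1][C:5](C)(C)C)C(CO)=O)Br`. Its neighbour C8 carries a carbonyl group, whose carbon is joined in turn to a carbon bearing a hydroxyl group. C8 also carries a two-carbon chain that runs to the ring system. In the tert-butyl radical, C5 holds the unpaired electron and bears three methyl groups. The bromine and the hydroxyl group on the rings stand on none of the reacting atoms.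

Which bonds change? C1-C5 forms, and C1-C8 turns into a single bond. In the product, the unpaired electron is drawn on C8, next to the carbonyl group. The step is an attack of a carbon radical at the unsubstituted end of an alkene that bears a carbonyl group.

How far apart are the two reacting carbons at the transition state, and what does the alkene bond look like there? The calculation locates a C1-C5 distance of 2.39 Å in the transition structure, beside C1-C8 measuring 1.35 Å at the transition state. For the alkene bond, the two neighbouring pictures give a C1-C8 length of 1.33 Å at the path's reactant end and a C1-C8 distance of 1.49 Å at the path's product end. The new bond in the product has C1-C5 measuring 1.56 Å at the path's end.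

How high does the barrier lie, and where does the step finish? For the energies, the measure is gas-phase free energy (Grimme's treatment of low modes, 1 atm and 298 K), from the complex of both partners. The origin of both energies and geometries is the neural network potential OrbMol v2. The addition of the tert-butyl radical to the substrate faces a 3.5 kcal/mol barrier. The step as a whole has a -24.5 kcal/mol reaction energy from the first minimum to the last. Only one starting arrangement and conformer of the partners was followed. The potential aims to copy ωB97M-V/def2-TZVPD.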